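The ring of atoms in which the bonds change is built from two molecules, written here with labels on the reacting atoms: `C/[N+:2]([O-:8])=[CH:3]/C#N.FC(F)(F)[C:6]#[N:7]>>C[N:2]1[O:8][C:6](C(F)(F)F)=[N:7][C@H:3]1C#N`. As drawn, from left to right, this step is a 1,3-dipolar cycloaddition of a nitrone to a nitrile. The nitrone supplies three of the reacting atoms, with O8 bonded to N2 and N2 bonded to C3. N2 bears a methyl group and a formal positive charge, O8 bears a formal negative charge, and N2-C3 is drawn as a double bond. C3 bears one hydrogen and a cyano group, and the triple bond of that cyano group stands unchanged on both sides of the arrow. The other molecule supplies the remaining two reacting atoms, C6 and N7, joined by a triple bond, and C6 bears a trifluoromethyl group. At the saddle point N2, O8, C6, N7 and C3 form a ring of five atoms. Two bonds form in this step: C3-N7 joins the carbon end of the nitrone to the nitrogen of the nitrile, and O8-C6 joins the oxygen of the nitrone to the nitrile carbon. N2-C3 drops to a single bond, and N7-C6 drops to a double bond. N2-O8 is drawn as a single bond on both sides of the arrow. The product is a neutral ring closed by the two new bonds, with the formal charges gone. C6 now bears the ring oxygen, a double bond to N7 and the trifluoromethyl group, while C3 is a stereocentre as drawn, bearing N2, N7, the hydrogen and the cyano group. In this class two molecules meet at the saddle point; level, geometries and harmonic frequencies: B3LYP-D3(BJ)/def2-SVP, gas phase; both barriers count from the separated molecules. Added here is the change in zero-point energy, the energy that a molecule's vibrations keep even at absolute zero. A correction of +1.2 kcal/mol leads from 9.4 kcal/mol in electronic energy to 10.6 kcal/mol with zero-point energy. Over 49 counted reactions of the class: a median of +1.5 kcal/mol, +1.1 kcal/mol to +1.7 kcal/mol for four in five. A margin of 0.4 kcal/mol around the electronic barrier plus 1.5 kcal/mol took in at least four in five of these reactions: keep it for a further reaction. Here: 10.9 kcal/mol by the sum, 10.6 kcal/mol by the calculation: 0.3 kcal/mol apart, inside the margin.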